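Which bonds have to be made and broken in `C[C:8](=[O:3])[CH:2]=[C:9]=[O:4].C[Si](C)(C)C[CH:5]=[O:6]>>C[Si](C)(C)C[C@H:5]1[O:3][C:8](C)=[CH:2][C:9](=[O:4])[O:6]1`? As drawn, from left to right, this step is a [4+2] cycloaddition of an alpha-oxoketene with a carbonyl compound to a 1,3-dioxin-4-one.

You have two new bonds to make, O3-C5 and C9-O6, and you will see that no bond breaks outright. What sits at the reacting atoms? Take the ketene partner, `C[C:8](=[O:3])[CH:2]=[C:9]=[O:4]`. C8 is a ketone carbon: it carries a methyl group and a double bond to O3, and it is joined to C2, which bears one hydrogen. C9 stands between C2 and O4, with a double bond to each. Now the other partner, `C[Si](C)(C)C[CH:5]=[O:6]`, an aldehyde. C5 carries one hydrogen and a double bond to O6, and its remaining bond goes to a methylene carbon that holds a trimethylsilyl group.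

Where do the new bonds go? The ketone oxygen O3 bonds to the aldehyde carbon C5, and the aldehyde oxygen O6 bonds to the ketene carbon C9. And the bonds already there? O3-C8 drops to a single bond, C2-C9 drops to a single bond, and C5-O6 drops to a single bond, while C8-C2 rises to a double bond.

What is new in the product? You now have a six-membered ring of O3, C5, O6, C9, C2 and C8. C5 bears two ring oxygens, its hydrogen and the silylmethyl arm, and it is a stereocentre as drawn. C8 keeps its methyl group, and C9 keeps O4 as a carbonyl oxygen.

Gas phase, electronic energies, barriers from the complex of the two partners; the geometries come from B3LYP-D3(BJ)/def2-SVP. Counted from the separated molecules this step's barrier at M06-2X/def2-TZVP is 1.4 kcal/mol: the two first bind to a complex 6.0 kcal/mol below them, and it is from that complex that the climb to the saddle point starts; so the barriers here count from it. From M06-2X/def2-TZVP to ωB97M-V/def2-TZVP this step's barrier goes from 7.4 kcal/mol to 7.3 kcal/mol: by -0.1 kcal/mol. Of its class 248 steps are computed alike: for them that move has a median of -1.1 kcal/mol, and eight of ten lie between -1.5 kcal/mol and -0.7 kcal/mol: this step lies over the upper end of that span. A next step of this class computed alike: its barrier at M06-2X/def2-TZVP plus the class's median, give or take 0.4 kcal/mol, is what to expect at ωB97M-V/def2-TZVP: it held in eight of ten or more of these steps. This step's own sum, 6.3 kcal/mol, misses its barrier at ωB97M-V/def2-TZVP by 1.0 kcal/mol: more than the allowance; with nothing added the two barriers lie 0.1 kcal/mol apart; this step is itself among the 248 steps counted.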